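I start with what is drawn. The reactant is `C/[C:4](O)=[C:2](\N)[C:1](=[O:5])[NH2:8]`. C1 is a carbonyl carbon: it carries O5 and the amino nitrogen N8. C2 sits next to it and bears an amino group of its own. C4 is doubly bonded to C2 and holds a hydroxyl group and a methyl group. The product is `C[C:4](O)([C:2](N)=[C:1]=[O:5])[NH2:8]`. There N8 sits on C4, which now has four single bonds. C1 keeps only C2 and O5 as neighbours.

Now the bookkeeping. C4-N8 forms. C1-N8 breaks. C2-C4 drops to a single bond. C1-C2 rises to a double bond. The atoms C1, C2, C4 and N8 close a ring of four atoms at the transition state. The amino group moves from one end of the three-carbon chain to the other.

What would one guess from this alone? The forecaster reasoned that the bond to be given up is strengthened by the nitrogen lone pair leaning into the carbonyl. It thought that C4 should be a poor target for an incoming nitrogen, since it carries its own hydroxyl donor. The forecaster judged the four-membered arrangement to be costly, and it expected a high barrier from all of this. The forecaster held that the product should lie well above the reactant, so the transition state should look like the product. It expected the old bond at C1 to stretch a good way while the new bond at C4 would still be weak. The forecaster pictured both changes within a single pass over one transition state, and it expected no intermediate.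

I need conventions before I walk the path. On the energies, what follows is electronic energy at B3LYP-D3(BJ)/def2-SVP in the gas phase wherever nothing else is named, with each barrier counted from the minimum at the reactant end of the path. On the bonds, the bond orders are of Wiberg's kind, in the IAO basis.

I go straight to the top of the path and look at N8 between its two carbons. The calculation gives this situation there: 33% into the stretch of the path in which the bonds change, the electronic energy at B3LYP-D3(BJ)/def2-SVP in the gas phase stands at 53.7 kcal/mol above the minimum at the reactant end of the path; C4-N8 is 2.05 Å long (bond order 0.40), C1-N8 is 1.52 Å long (0.84). Where N8 holds on is my next question. On the sequence: the blind forecast that C1-N8 would change before C4-N8 along the path does not hold: along the path C4-N8 changes before C1-N8. On the place of the summit: the forecast that the transition state would be late does not hold: judged by how far the bond changes have come, the transition state is early.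

How high is the summit, then? The calculation gives a barrier of 53.7 kcal/mol in electronic energy above the minimum at the reactant end of the path at B3LYP-D3(BJ)/def2-SVP in the gas phase. With the second method on the same geometry it gives a barrier of 52.2 kcal/mol in electronic energy above the minimum at the reactant end of the path at ωB97M-V/def2-TZVP//B3LYP-D3(BJ)/def2-SVP in the gas phase. On the height: the blind forecast of 48.0 kcal/mol for the barrier in electronic energy above the minimum at the reactant end of the path at B3LYP-D3(BJ)/def2-SVP in the gas phase came out 5.7 kcal/mol too low.

Now the far side. I want to see where N8 ends up and what is left of its link to C1. The calculation places the atoms like this: 99% into the stretch of the path in which the bonds change, the electronic energy at B3LYP-D3(BJ)/def2-SVP in the gas phase stands at 34.9 kcal/mol above the minimum at the reactant end of the path; C4-N8 is 1.48 Å long (bond order 0.95), C1-N8 is 2.36 Å long (0.11).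

One question remains: does the path pause anywhere between these points? On the course of the path: the blind forecast that the path would run in one stage holds: along the path the bonds change in one stage.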